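The 2-chlorophenyl member: `Clc1ccccc1[C:9]#[N+:7][S-:1].CC(C)(C)[C:3]#[CH:6]>>CC(C)(C)[c:3]1[c:9](-c2ccccc2Cl)[n:7][s:1][cH:6]1`. The methyl member: `C[C:9]#[N+:7][S-:1].CC(C)(C)[C:3]#[CH:6]>>CC(C)(C)[c:3]1[c:9](C)[n:7][s:1][cH:6]1`. Read from left to right, both reactions drawn here are of one class: each is a 1,3-dipolar cycloaddition of a nitrile sulfide to an alkyne.

The alkyne partner stays the same in both, `[CH:6]#[C:3]C(C)(C)C`: a terminal alkyne with the triple bond C3-C6, a tert-butyl group on C3 and one hydrogen on C6. The three-atom chain of the nitrile sulfide stays the same too: C9 triple-bonded to N7, N7 with a formal plus charge, S1 with a formal minus charge and bonded to N7 alone. Both members make the same two new bonds: C9-C3 forms and S1-C6 forms, so the two ends of the chain close onto the two alkyne carbons. As drawn, no bond breaks. C9-N7 and C3-C6 remain as bonds, drawn triple in the reactants and as ring bonds in the product, and the bond between sulfur and nitrogen stays in place.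

One group is changed, and it stands directly on C9, an atom that takes a new bond. The 2-chlorophenyl member has a benzene ring attached to C9 through one ring carbon, with chlorine on the neighbouring ring carbon; the methyl member has a methyl group there. Each product is an isothiazole, a five-membered ring. Its ring atoms are S1, N7, C9, C3 and C6. C3 keeps the tert-butyl group, C6 keeps its hydrogen, and C9 keeps the changed group: the 2-chlorophenyl ring in `CC(C)(C)c1csnc1-c1ccccc1Cl`, the methyl group in `Cc1nscc1C(C)(C)C`.

For either member a barrier is the height above the separated molecules; the kind of energy and the level stay the same throughout: electronic energy, at B3LYP-D3(BJ)/def2-SVP; each structure is the one optimised in the gas phase, with the solvent model added by a single-point calculation; which barrier is the lower is said only for gaps over 1.0 kcal/mol. The barriers in the gas phase are 11.4 kcal/mol for the 2-chlorophenyl member and 12.2 kcal/mol for the methyl member; with 0.8 kcal/mol between the two, the barriers are too close to call. For the 2-chlorophenyl member the barrier in a conductor-like polarizable continuum model of toluene is 12.7 kcal/mol, for the methyl member it is 14.2 kcal/mol; the 2-chlorophenyl member's is the lower by 1.5 kcal/mol. With the change of medium the 2-chlorophenyl member's barrier moves by +1.3 kcal/mol and the methyl member's by +2.0 kcal/mol; the methyl member's barrier less the 2-chlorophenyl member's makes a gap of +0.8 kcal/mol before the change and of +1.5 kcal/mol after, a move of 0.7 kcal/mol. For the 383 pairs counted in this class, which 291 reactions make up, barriers move by 1.2 kcal/mol in the median, gaps by 0.1 kcal/mol, each taken without its sign; in eight of ten pairs the gap moves by 0.3 kcal/mol at most; of the 134 pairs whose gap is called in the gas phase, the order in the conductor-like model of toluene is the same in 121, the reverse in none and too close to call in 13; this pair is one of those counted. For a further pair of this class, what the gap is in the gas phase serves as the estimate in the conductor-like model of toluene, and eight of ten stay within 0.3 kcal/mol of that; a barrier by itself moves by 1.2 kcal/mol in the median, at least twice as far as a gap (0.1 kcal/mol); these numbers are on the change of medium alone, not on how true the continuum model is. This pair's gap moves by 0.7 kcal/mol, beyond the allowance of 0.3 kcal/mol; too close to call in the gas phase, the pair's order is called in the conductor-like model of toluene: the 2-chlorophenyl member has the lower barrier.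

How often such an estimate holds was counted on some computed cases of the class; for further cases it may hold less often.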